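`[BH3-:8][NH3+:6].c1ccc(/[N:5]=[CH:7]/c2ccco2)cc1>>[BH2:8][NH2:6].c1ccc([NH:5][CH2:7]c2ccco2)cc1`

`[BH3-:8][NH3+:6].c1ccc(/[N:5]=[CH:7]/C2CC2)cc1>>[BH2:8][NH2:6].c1ccc([NH:5][CH2:7]C2CC2)cc1`

Taken from left to right as drawn, the one reaction is a transfer of two hydrogens from an amine borane to an imine and so is the other.

The one change between the two structures is the group on C7: the 2-furyl member has the 2-furyl group there, a five-membered ring holding one oxygen, and the cyclopropyl member has the cyclopropyl group, a three-membered carbon ring. On the left-hand side of each reaction stand two molecules. One is the amine borane, with B8 joined to N6, H8 on B8 and H6 on N6; B8 carries a formal negative charge and N6 a formal positive one. The other is the imine, with a double bond between C7 and N5 and a phenyl ring on N5. The right-hand side also has two molecules. One is the boron-nitrogen molecule, with two hydrogens on B8, two on N6 and no formal charges. The other is the amine, in which N5 holds the former H6 and C7 holds the former H8. Two bonds are new on the right-hand side: H6-N5 and H8-C7. Two are gone: H6-N6 and B8-H8. C7-N5 drops to a single bond. On the left-hand side, the changed group is bonded directly to C7, an atom whose bonds change, and it stands next to N5 by one atom. On the right-hand side, it is bonded to that same C7, now the carbon holding the former H8. On both sides, it belongs to a different molecule from B8 and N6.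

Structures are not part of the comparison: reactants and products are the gas-phase ones in both media; right-hand side less left-hand side, taken between the separate, relaxed molecules of the two sides: that is either member's reaction energy; which member has the lower, that is the more negative, reaction energy is said only for differences above 1.0 kcal/mol; the four reaction energies are electronic energies, computed at B3LYP-D3(BJ)/def2-SVP.

The 2-furyl member has a reaction energy of -26.3 kcal/mol in the gas phase, the cyclopropyl member one of -28.6 kcal/mol: the cyclopropyl member is lower in reaction energy by 2.3 kcal/mol.

Taken in a conductor-like polarizable continuum model of toluene, the reaction energy is -20.8 kcal/mol in the 2-furyl member's case and -22.8 kcal/mol in the cyclopropyl member's: a difference of 2.0 kcal/mol, and the cyclopropyl member lies lower.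

The cyclopropyl member's reaction energy less the 2-furyl member's equals the energy of an exchange on paper, in which the cyclopropyl member's reaction runs forwards and the 2-furyl member's backwards.

Putting the conductor-like model of toluene in place of the gas phase shifts the 2-furyl member's reaction energy by +5.5 kcal/mol and the cyclopropyl member's by +5.8 kcal/mol; that takes the difference from -2.3 kcal/mol to -2.0 kcal/mol: a change of 0.3 kcal/mol.

For 151 pairs from 125 reactions of the class, the median shift of a reaction energy is 6.0 kcal/mol in size, the median change of a difference 0.3 kcal/mol; eight in ten differences change by 0.6 kcal/mol or less; 95 pairs can be ranked in the gas phase, and in the conductor-like model of toluene the ranking is unchanged in 93, reversed in none and lost, as too close, in 2; that count includes this pair.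

Given a further pair from this class, carry the difference in the gas phase over unchanged; eight times out of ten the difference in the conductor-like model of toluene lies within 0.6 kcal/mol of that; of the 95 ranked pairs the ranking survives in 93; for a single reaction energy the median shift is 6.0 kcal/mol, two times the difference's 0.3 kcal/mol or more; the counts compare one setting with the other and give no verdict on the continuum model.

The rule, applied to this pair, misses by 0.3 kcal/mol, within the 0.6 kcal/mol allowed; the ranking is the same both times: the cyclopropyl member lies lower in the gas phase and in the conductor-like model of toluene.

How often such an estimate holds was counted on some computed cases of the class; for further cases it may hold less often.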